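Which bonds have to be made and which broken in `CO[C:6](=[S:8])[O:7][c:5]1ccc(Br)cc1>>CO[C:6]([S:8][c:5]1ccc(Br)cc1)=[O:7]`? As drawn, from left to right, this step is a 1,3 shift of an aryl group from oxygen to sulfur in O-aryl thiono compounds. Take the left-hand molecule. What does C6 carry? Three neighbours: a double bond to S8, a single bond to O7 and a methoxy group. O7 is the link between C6 and the ring, joined to the ring carbon C5. What sits on that ring? A bromine atom, para to C5, and hydrogens on the remaining four ring carbons. S8 has C6 as its one neighbour and bears no further group. How many ring atoms take part in the bond changes? One: C5, a ring carbon with two ring neighbours of its own, changes partner. Now the changes, bond by bond. C5-S8 is the new bond. C5-O7 breaks. O7-C6 rises to a double bond. C6-S8 drops to a single bond. What is new in the product? S8 now stands between C5 and C6, as the link from the ring to the carbon, and O7 is a terminal carbonyl oxygen on C6. Harmonic frequencies, geometries and energies all come from B3LYP-D3(BJ)/def2-SVP; an ideal gas, 1 atm, 298.15 K; both barriers are heights above the reactant at its lowest located minimum; throughout this class one molecule passes through the saddle point. From electronic to Gibbs free energy a barrier adds three changes: zero-point energy, thermal enthalpy, and entropy times minus the temperature. On this step a correction of -0.5 kcal/mol links the electronic barrier, 43.8 kcal/mol, to the barrier in free energy, 43.3 kcal/mol. Four in five of 253 counted steps of the class show a correction from -1.8 kcal/mol to -0.4 kcal/mol, median -1.1 kcal/mol; this step's correction lies inside that range. Expect a further step's barrier in free energy to be its electronic barrier less 1.1 kcal/mol, with a margin of 0.7 kcal/mol, as in at least four of five counted steps of the class. What the median correction gives here, 42.7 kcal/mol, misses the computed 43.3 kcal/mol by 0.6 kcal/mol: inside the margin.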